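The case treated in this section joins two open-chain partners, `C/[N+:7]([CH2-:2])=[CH:1]/C#N` and `CC(=O)O[CH:5]=[CH2:8]`, into the single product `CC(=O)O[C@H:5]1[CH2:2][N:7](C)[C@@H:1](C#N)[CH2:8]1`. What can be read off the drawn structures comes first. In the three-atom partner the positively charged nitrogen N7 carries a methyl group and stands between two carbon ends. One end, C2, is an unsubstituted methylene carbon that bears the formal negative charge. The other end, C1, is drawn with a double bond to N7 and carries a cyano group and one hydrogen. In the alkene partner C5 carries the oxygen of an acetate group, while C8 is a plain methylene end.

The product is a saturated five-membered ring with one nitrogen in it. Tracing the labels through that ring gives the pairing of the ends. The cyano-bearing carbon is joined to the unsubstituted alkene carbon, so C1-C8 forms. The methylene end of the three-atom partner is joined to the acetoxy-bearing carbon, so C2-C5 forms. The alkene bond C8-C5 drops to a single bond, and so does the double bond C1-N7. In the product both ring carbons that carry a substituent are stereocentres, and the transition state located for this product has the exo shape.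

The drawings leave several things open. How far apart do the pairs of carbon atoms stand where the bond changes set in, and what does the energy amount to there? Where on the path does the transition state lie? Does one of the two new bonds run in front of the other at that point? How high is the barrier?

Two conventions are needed for what comes next. For the energies, unless something else is named, an energy here is an electronic energy at B3LYP-D3(BJ)/def2-SVP in the gas phase, and a barrier is counted from the complex of the two partners. For the electronic descriptors, charges are IAO charges and bond orders are Wiberg bond orders in the IAO basis.

At the reactant end of the path the things to look at are the two carbon-carbon separations across the gap between the partners. In the computed path, 1% into the stretch of the path in which the bonds change, the electronic energy at B3LYP-D3(BJ)/def2-SVP in the gas phase stands at 4.7 kcal/mol above the complex of the two partners; C1-C8 is 2.89 Å long (bond order 0.05), C2-C5 is 2.79 Å long (0.06).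

The next place of interest is the top of the energy profile, and the same two contacts are the quantities to read there. As to its location, the transition state lies at 42% of the stretch of the path in which the bonds change. At that place, 42% into the stretch of the path in which the bonds change, the electronic energy at B3LYP-D3(BJ)/def2-SVP in the gas phase stands at 9.9 kcal/mol above the complex of the two partners; C1-C8 is 2.44 Å long (bond order 0.27), C2-C5 is 2.30 Å long (0.31). Judged by how far the bond changes have come, the transition state is early.

The substituents on the two forming bonds differ: a cyano group at one, an acetoxy group at the other. Is this reflected in their relative progress? On this the calculation is explicit: at the transition state, C2-C5 and C1-C8 are about equally far along. For the course as a whole, along the path the bonds change in one stage.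

There remains the height of the barrier. The geometry-level profile yields a barrier in electronic energy above the complex of the two partners at B3LYP-D3(BJ)/def2-SVP in the gas phase that comes to 9.9 kcal/mol. A single-point evaluation on the same structures returns a barrier in electronic energy above the complex of the two partners at ωB97M-V/def2-TZVP//B3LYP-D3(BJ)/def2-SVP in the gas phase that comes to 10.3 kcal/mol.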